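`C[SiH:6](C)[C:8](c1ccncc1)=[O:4]>>C[SiH:6](C)[O:4][C:8]c1ccncc1`

`C[SiH:6](C)[C:8](c1ccc(C(F)(F)F)cc1)=[O:4]>>C[SiH:6](C)[O:4][C:8]c1ccc(C(F)(F)F)cc1`

One class holds both reactions shown: taken from left to right as drawn, either one is a 1,2-shift of silicon from carbon to oxygen in an acylsilane.

The single change between the two structures is the ring group on C8: a pyridine ring in the 4-pyridyl member, a benzene ring bearing a trifluoromethyl group in the 4-(trifluoromethyl)phenyl member. Left-hand side of the 4-pyridyl member: the acylsilane, with C8 as the carbonyl carbon, double-bonded to O4 and singly bonded to Si6 and to the ring; Si6 also carries two methyl groups and a hydrogen. Left-hand side of the 4-(trifluoromethyl)phenyl member: that arrangement again, with its own ring on C8. Right-hand side, both members: Si6 sits on O4, O4 sits on C8, and C8 carries the ring and nothing else, giving a chain of silicon, oxygen, carbon, ring. Bond bookkeeping, once for both: Si6-O4 is the new bond, Si6-C8 is lost, and C8-O4 drops to a single bond. Where the changed group sits: directly on C8, on the left and on the right, and C8 is an atom whose bonds change. Inside the group, note for later: in the 4-pyridyl member the ring nitrogen stands opposite the ring carbon bonded to C8; in the 4-(trifluoromethyl)phenyl member that opposite ring carbon holds the trifluoromethyl group.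

The level B3LYP-D3(BJ)/def2-SVP and the gas phase are common to the four reaction energies; right-hand side less left-hand side, taken between the reactant and the product, each at its lowest located minimum: that is either member's reaction energy; two reaction energies within 1.0 kcal/mol of each other are too close to call; otherwise the more negative one is named as the lower; structures are not part of the comparison: reactants and products are those of B3LYP-D3(BJ)/def2-SVP, and so are the harmonic frequencies; each free energy is that of ideal gases at 1 atm and 298.15 K.

The reaction energies in electronic energy are 31.2 kcal/mol (the 4-pyridyl member) and 30.6 kcal/mol (the 4-(trifluoromethyl)phenyl member): too close to call, the difference being 0.6 kcal/mol.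

In free energy, 30.2 kcal/mol is computed as the reaction energy of the 4-pyridyl member, 29.1 kcal/mol as that of the 4-(trifluoromethyl)phenyl member, so that the 4-(trifluoromethyl)phenyl member lies 1.1 kcal/mol lower.

The difference, the 4-(trifluoromethyl)phenyl member's reaction energy less the 4-pyridyl member's, is what a formal exchange would cost or give: the 4-(trifluoromethyl)phenyl member's reaction forwards together with the 4-pyridyl member's backwards.

On going from electronic energy to free energy the reaction energy of the 4-pyridyl member shifts by -1.0 kcal/mol, the one of the 4-(trifluoromethyl)phenyl member by -1.5 kcal/mol: the difference goes from -0.6 kcal/mol to -1.1 kcal/mol, a change of 0.5 kcal/mol.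

For 98 pairs from 80 reactions of the class, signs aside, the median is 0.8 kcal/mol for a reaction energy's shift and 0.4 kcal/mol for a difference's change, and 0.6 kcal/mol bounds the change in eight pairs out of ten; ranking is possible in electronic energy for 47 pairs: in free energy the ranking comes out the same in 41, opposite in none, too close to call in 6; this pair was itself counted.

On a further pair from this class, the difference in electronic energy is kept as the estimate in free energy, with 0.6 kcal/mol either way covering eight cases out of ten; the ranking is kept in 41 of 47 ranked pairs; single reaction energies are shifted at least twice as much, 0.8 kcal/mol against 0.4 kcal/mol in the median; the 0.6 kcal/mol reflects how the differences scatter, not how accurate the harmonic treatment is.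

This pair: a change of 0.5 kcal/mol in the difference, within the 0.6 kcal/mol that covers eight pairs in ten; the call is too close in electronic energy; in free energy the lower reaction energy belongs to the 4-(trifluoromethyl)phenyl member.

How often such an estimate holds was counted on some computed cases of the class; for further cases it may hold less often.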